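`C/[CH:8]=[C:3](/CN)[NH2:2].C[CH:6]=[CH2:9]`

The ring of six atoms in which the bonds change at the saddle point, made up of N2, C3, C8, C6, C9 and H2, belongs to this step: `C/[CH:8]=[C:3](/CN)[NH2:2].C[CH:6]=[CH2:9]>>[H]/[N:2]=[C:3](/CN)[CH:8](C)[CH:6](C)[CH3:9]`. On the left, C8 carries a methyl group and is doubly bonded to C3, and C3 bears the amino nitrogen N2 as well as an aminomethyl group. The second molecule is a three-carbon alkene, with a methyl group on C6 and a methylene end at C9. On the right, N2 keeps one hydrogen and is doubly bonded to C3, C8 is joined to C6, and C9 has become part of a methyl group.

Reading across the arrow, two bonds form: C8-C6 and C9-H2. The N-H bond N2-H2 breaks, so H2 passes from nitrogen to C9. C3-N2 rises to a double bond, C8-C3 drops to a single bond, and C6-C9 drops to a single bond.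

The saddle point and the minima on both sides were optimised at B3LYP-D3(BJ)/def2-SVP in the gas phase. Every other level discussed below is a single point on those geometries. How high is the barrier of this step at the level of the geometries? What do the other levels give for the same structures? How large is the contribution of the dispersion term, and how far does the number shift from level to level?

For the energies, barriers are counted from the separated molecules; unless something else is named they are given in electronic energy, in the gas phase, at B3LYP-D3(BJ)/def2-SVP. The calculation arrives at a barrier of 31.1 kcal/mol in electronic energy above the separated molecules at B3LYP-D3(BJ)/def2-SVP in the gas phase.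

Now the other levels in turn. The first single point leaves out the dispersion term. It gives a barrier of 39.9 kcal/mol in electronic energy above the separated molecules at B3LYP/def2-SVP//B3LYP-D3(BJ)/def2-SVP in the gas phase. Two single points remain. One of them yields a barrier of 37.7 kcal/mol in electronic energy above the separated molecules at M06-2X/def2-TZVP//B3LYP-D3(BJ)/def2-SVP in the gas phase. The other comes to a barrier of 38.6 kcal/mol in electronic energy above the separated molecules at ωB97M-V/def2-TZVP//B3LYP-D3(BJ)/def2-SVP in the gas phase.

That leaves the shifts against the level of the geometries, taken in the same order. Beginning with the dispersion term, at B3LYP-D3(BJ)/def2-SVP, in electronic energy, the D3(BJ) dispersion term lowers the barrier, counted from the separated molecules, by 8.8 kcal/mol. In electronic energy in the gas phase, the change from B3LYP-D3(BJ)/def2-SVP to M06-2X/def2-TZVP//B3LYP-D3(BJ)/def2-SVP raises the barrier, counted from the separated molecules, by 6.5 kcal/mol. Finally, in electronic energy in the gas phase, the change from B3LYP-D3(BJ)/def2-SVP to ωB97M-V/def2-TZVP//B3LYP-D3(BJ)/def2-SVP raises the barrier, counted from the separated molecules, by 7.4 kcal/mol.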